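Which bonds change in the step `O=C[C:3]([O:4][CH:9]=O)=[CH2:2]>>O=C[C:3](=[O:4])[CH2:2][CH:9]=O`, between which atoms, and what barrier does the calculation give for it? The bonds change in a ring of four reacting atoms at the saddle point: C2, C3, O4 and C9. In this step, as in every member of its class, a carbon-carbon bond forms, a carbon-oxygen bond breaks, a carbon-oxygen single bond becomes a double bond and a carbon-carbon double bond becomes a single bond; the members are steps that start from one molecule, all from a public data set and recomputed here. Of a structure only the changing bonds, and which of them have an atom in common, decide on membership; 10 non-hydrogen atoms is the largest member's size. The reactant `[CH2:2]=[C:3](C=O)[O:4][CH:9]=O` is a formate ester of an enol. Its carbon C3 carries three groups: the methylene end C2, joined to it by a double bond; a formyl group; and the oxygen O4. O4 links C3 to C9 by two single bonds. C9 is the carbon of the formate group, and it bears one hydrogen and a doubly bonded oxygen. C2 bears two hydrogens and has no bond to C9 in the reactant. In this step the bond C9-C2 forms and the bond C9-O4 breaks. C3-O4 rises to a double bond, and C3-C2 drops to a single bond. The product `O=[CH:9][CH2:2][C:3](=[O:4])C=O` is a chain of four carbons with three carbonyl groups. C2 is now a methylene group between C3 and the formyl carbon C9, and C3 is a ketone carbon whose oxygen O4 has no other bond.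

In this class one molecule passes through the saddle point; its barriers here are measured from the minimum at the reactant end of the path, at B3LYP-D3(BJ)/def2-SVP, gas phase, on that level's own geometries and harmonic frequencies. A barrier with zero-point energy is the electronic barrier plus the change in the energy that vibrations retain at absolute zero. -1.7 kcal/mol: that is the correction of this step, whose barrier is 46.8 kcal/mol in electronic energy and 45.1 kcal/mol with zero-point energy. Counted over 79 of the class's steps, the correction has a median of -2.3 kcal/mol; the middle four fifths reach from -3.1 kcal/mol to -1.4 kcal/mol; the step told here lies inside that range. With only the electronic barrier of a further step in hand: take off 2.3 kcal/mol, keep 0.9 kcal/mol as margin; at least four of five counted steps lay inside. On this step the rule predicts 44.5 kcal/mol, the calculation finds 45.1 kcal/mol, 0.6 kcal/mol away, inside the margin.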